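Student: With the same two molecules and the same two new bonds, how do the endo and exo barriers compare?

Start with the drawn structures. The diene `o1[cH:1][cH:4][cH:9][cH:8]1` is a ring of five atoms, four carbons and one oxygen. C1 and C8 are the two carbons bonded to that oxygen, and C4 and C9 lie between them. The partner `C[C:6]([N+](=O)[O-])=[CH2:7]` has a double bond C7-C6. C7 is a plain methylene end. C6 carries a methyl group and a nitro group.

In both paths C1-C7 forms and C8-C6 forms, C4-C9 rises to a double bond, and C7-C6 drops to a single bond. The oxygen ends up as a bridge across the new ring. The bonds are alike in the two paths, and the paths go by the names endo and exo. The endo product is `C[C@@]1([N+](=O)[O-])C[C@@H]2C=C[C@H]1O2` and the exo product is `C[C@@]1([N+](=O)[O-])C[C@H]2C=C[C@@H]1O2`.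

What would one say from the structures alone? The forecaster reasoned that one of the two groups on C6 would always have to take the inner position. To the forecaster the choice was between the nitro group inside and the methyl group inside. It reasoned that the oxygens of the nitro group would be repelled by the ring of the diene. It thought that any help from the nitro group's acceptor orbital would be weakened by slow bonding at C6. The forecaster expected that the exo path would have the slightly lower barrier.

A word on conventions: energies are given in electronic energy at ωB97M-V/def2-TZVP//B3LYP-D3(BJ)/def2-SVP in the gas phase, unless something else is named, and a barrier is counted from the separated molecules. On which path, the blind forecast that the exo path would have the lower barrier does not hold: the barrier in electronic energy above the separated molecules at ωB97M-V/def2-TZVP//B3LYP-D3(BJ)/def2-SVP in the gas phase on the exo path, 19.4 kcal/mol, is higher than that on the endo path, 18.0 kcal/mol. For the size of the gap, the blind forecast of 1.5 kcal/mol for the gap by which the exo path would lie below the other, both barriers taken in electronic energy above the separated molecules at ωB97M-V/def2-TZVP//B3LYP-D3(BJ)/def2-SVP in the gas phase, came out 2.9 kcal/mol too large.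

Now follow each path to its saddle point, where the reacting atoms make a ring of six atoms. The optimised endo structure has C1-C7 at 1.89 Å and C8-C6 at 2.46 Å at the endo transition state. In the exo structure we find C1-C7 at 1.94 Å and C8-C6 at 2.36 Å at the exo transition state. For how far the bonds have come, the bond orders are of Wiberg's kind, in the IAO basis, at B3LYP-D3(BJ)/def2-SVP. On that measure, at the endo transition state, C1-C7 is further along than C8-C6, and C1-C7 is further along than C8-C6 at the exo transition state. Along the path, the transition state is central in both paths. Side by side, the two paths are about the same in the share of its change in bond order that C1-C7 has made and the share of its change in bond order that C8-C6 has made, all at the transition state.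

The barriers themselves come next: the barrier in electronic energy above the separated molecules at ωB97M-V/def2-TZVP//B3LYP-D3(BJ)/def2-SVP in the gas phase of the endo path lies 1.4 kcal/mol below that of the exo path. In the calculation the endo path is favoured over the exo path, of the paths computed. On the product side, the reaction energy in electronic energy between the separate, relaxed molecules of the two sides at ωB97M-V/def2-TZVP//B3LYP-D3(BJ)/def2-SVP in the gas phase on the endo path, -16.1 kcal/mol, is lower than that on the exo path, -14.7 kcal/mol.

That leaves the lengths of the forming bonds. For the bond at the methylene end, C1-C7 at the endo transition state, 1.89 Å, is shorter than that bond at the exo transition state, 1.94 Å. For the bond at the carbon with two groups, C8-C6 at the endo transition state, 2.46 Å, is longer than that bond at the exo transition state, 2.36 Å. Which C8-C6 distance goes with which barrier?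

In this pair the lower barrier in electronic energy above the separated molecules at ωB97M-V/def2-TZVP//B3LYP-D3(BJ)/def2-SVP in the gas phase goes with the longer C8-C6 distance at the transition state.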